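`CC1(C)CC(=[S:7])C1.C1CC1[C:8](=[O:6])[O:1][OH:2]`

The bonds at stake are S7-O2, H2-O6, O2-H2 and O2-O1, and the scheme says what each has to do: `CC1(C)CC(=[S:7])C1.C1CC1[C:8](=[O:6])[O:1][OH:2]>>CC1(C)CC(=[S:7]=[O:2])C1.C1CC1[C:8]([OH:6])=[O:1]`. S7-O2 and H2-O6 form, while O2-H2 and O2-O1 break. As drawn, from left to right, this step is an oxidation of a thiocarbonyl compound at sulfur to a sulfine (a thiocarbonyl oxide) by a peracid.

I read this the way I read any scheme on my desk, starting with the partners. On the left stands `CC1(C)CC(=[S:7])C1`, a four-membered ring with two methyl groups on one carbon and the sulfur on the carbon across the ring. Beside it stands `[O:6]=[C:8]([O:1][OH:2])C1CC1`, a three-membered ring that carries the peracid group at C8. The oxygen O2 leaves the peracid and ends up on S7. H2 starts on O2 and ends up on O6, the oxygen drawn as the carbonyl oxygen of C8. O1-C8 rises to a double bond and C8-O6 drops to a single bond. What comes away is the acid `O=C(O)C1CC1`, beside the sulfine `CC1(C)CC(=S=O)C1`.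

The saddle point and the minima on both sides were optimised at B3LYP-D3(BJ)/def2-SVP, and every other level here is a single point on those geometries. For anyone planning around one number, the questions are plain. How high is this barrier at the level of the geometry? What do the other levels give for this one saddle point? And how far does each stand from the first?

For the energies, the setting, unless another is named: electronic energy, B3LYP-D3(BJ)/def2-SVP, the gas phase, with a barrier measured from the separated molecules. The step has a barrier that comes to 6.0 kcal/mol in electronic energy above the separated molecules at B3LYP-D3(BJ)/def2-SVP in the gas phase. Changing only the basis set gives a barrier that comes to 6.1 kcal/mol in electronic energy above the separated molecules at B3LYP-D3(BJ)/def2-TZVP//B3LYP-D3(BJ)/def2-SVP in the gas phase. A second functional, on the basis set of the geometry, gives a barrier that comes to 9.9 kcal/mol in electronic energy above the separated molecules at PBE0-D3(BJ)/def2-SVP//B3LYP-D3(BJ)/def2-SVP in the gas phase. A third functional comes in with two basis sets of its own. With the first of them the calculation has a barrier that comes to 20.7 kcal/mol in electronic energy above the separated molecules at M06-2X/6-31G(d)//B3LYP-D3(BJ)/def2-SVP in the gas phase. With the second it has a barrier that comes to 20.2 kcal/mol in electronic energy above the separated molecules at M06-2X/def2-TZVP//B3LYP-D3(BJ)/def2-SVP in the gas phase.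

Now the two ends of the step, taken in the same order of levels. The level of the geometry gives a -34.5 kcal/mol reaction energy in electronic energy between the separate, relaxed molecules of the two sides at B3LYP-D3(BJ)/def2-SVP in the gas phase. The change of basis set gives a -47.9 kcal/mol reaction energy in electronic energy between the separate, relaxed molecules of the two sides at B3LYP-D3(BJ)/def2-TZVP//B3LYP-D3(BJ)/def2-SVP in the gas phase. The second functional gives a -35.6 kcal/mol reaction energy in electronic energy between the separate, relaxed molecules of the two sides at PBE0-D3(BJ)/def2-SVP//B3LYP-D3(BJ)/def2-SVP in the gas phase. The third functional gives a -31.9 kcal/mol reaction energy in electronic energy between the separate, relaxed molecules of the two sides at M06-2X/6-31G(d)//B3LYP-D3(BJ)/def2-SVP in the gas phase on its first basis set. Its second basis set gives a -46.6 kcal/mol reaction energy in electronic energy between the separate, relaxed molecules of the two sides at M06-2X/def2-TZVP//B3LYP-D3(BJ)/def2-SVP in the gas phase.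

That leaves the third question, for the barriers, with each level held against the geometry's own. Take the change of basis set again: set against B3LYP-D3(BJ)/def2-SVP, B3LYP-D3(BJ)/def2-TZVP//B3LYP-D3(BJ)/def2-SVP moves the barrier, counted from the separated molecules, by 0.1 kcal/mol: the two values count as about the same; both barriers are in electronic energy in the gas phase. For the second functional, set against B3LYP-D3(BJ)/def2-SVP, PBE0-D3(BJ)/def2-SVP//B3LYP-D3(BJ)/def2-SVP raises the barrier, counted from the separated molecules, by 3.9 kcal/mol; both barriers are in electronic energy in the gas phase. For the third functional on its first basis set, set against B3LYP-D3(BJ)/def2-SVP, M06-2X/6-31G(d)//B3LYP-D3(BJ)/def2-SVP raises the barrier, counted from the separated molecules, by 14.7 kcal/mol; both barriers are in electronic energy in the gas phase. And on its second basis set, set against B3LYP-D3(BJ)/def2-SVP, M06-2X/def2-TZVP//B3LYP-D3(BJ)/def2-SVP raises the barrier, counted from the separated molecules, by 14.2 kcal/mol; both barriers are in electronic energy in the gas phase. Outside that comparison, ωB97M-V/def2-TZVP, which benchmarks usually find more accurate, gives this step a barrier of 16.9 kcal/mol and a reaction energy of -46.5 kcal/mol on the same geometries.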